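What does a forecaster think on first seeing `Fc1cccc(-[c:5]2cc[c:11]([O:8][CH2:1][CH:7]=[CH2:3])[cH:9][cH:6]2)c1>>Fc1cccc([C:5]2=[CH:6][C@@H:9]([CH2:3][CH:7]=[CH2:1])[C:11](=[O:8])C=C2)c1`? The forecaster reasoned that the ring would lose its aromatic stabilization in the product. The step drawn here, read from left to right, is a Claisen-type [3,3]-sigmatropic rearrangement of an allyl vinyl or allyl aryl ether, sulfide or amine.

Before any estimate, what can be read off the drawing? O8 links ring carbon C11 to C1 at one end of the allyl chain, and C3 is the other end of that chain. C9 is a ring neighbour of C11, and C5 carries the fluorophenyl group. C9-C3 forms and O8-C1 breaks. C11-O8 rises to a double bond, C1-C7 rises to a double bond and C7-C3 drops to a single bond. The atoms O8, C1, C7, C3, C9 and C11 make up the ring of six in which these bonds change. At the saddle point in question they lie roughly as in the boat form of cyclohexane, not as in its chair form.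

What has to be known next is the height of the climb. The forecaster reasoned that the barrier should combine a typical value for an aromatic rearrangement with a penalty for the boat. Then come the lengths of the two bonds at the saddle point. The forecaster expected the carbon-oxygen bond to be stretched and the new carbon-carbon bond to be fairly short. It reasoned that the polar character of the breaking bond should make O8-C1 longer than a perfectly synchronous shift would. One question remains, the look of the transition state. The forecaster judged that it would be central in bond-order terms.

Each of these questions needs a number, and the energies need a convention. The level is ωB97M-V/def2-TZVP//B3LYP-D3(BJ)/def2-SVP in the gas phase and the energies are given in electronic energy with zero-point energy, unless something else is named; a barrier is counted from the reactant at its lowest located minimum. How high is the saddle point over the reactant? On the geometries optimised at B3LYP-D3(BJ)/def2-SVP, the saddle point's and those of the minima on both sides, the barrier in electronic energy with zero-point energy above the reactant at its lowest located minimum in the gas phase comes to 36.2 kcal/mol at B3LYP-D3(BJ)/def2-SVP, 43.5 kcal/mol at M06-2X/6-311+G(d,p), 41.4 kcal/mol at ωB97X-D/6-311+G(d,p), 42.9 kcal/mol at ωB97X-D/def2-TZVP and 43.5 kcal/mol at ωB97M-V/def2-TZVP. The blind forecast of 36.0 kcal/mol for the barrier in electronic energy with zero-point energy above the reactant at its lowest located minimum at ωB97M-V/def2-TZVP//B3LYP-D3(BJ)/def2-SVP in the gas phase lies 7.5 kcal/mol under the calculated value.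

What does a surrounding medium do to that climb? Going from the gas phase to a conductor-like polarizable continuum model of acetonitrile at B3LYP-D3(BJ)/def2-SVP, in electronic energy, lowers the barrier, counted from the reactant at its lowest located minimum, by 2.2 kcal/mol. Going from the gas phase to a conductor-like polarizable continuum model of toluene at B3LYP-D3(BJ)/def2-SVP, in electronic energy, lowers the barrier, counted from the reactant at its lowest located minimum, by 1.1 kcal/mol. And where does the step end? Its balance is an 8.8 kcal/mol reaction energy in electronic energy with zero-point energy between the separate, relaxed molecules of the two sides at ωB97M-V/def2-TZVP//B3LYP-D3(BJ)/def2-SVP in the gas phase.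

Now the geometry, one bond at a time. The bond being made ends up with C9-C3 measuring 1.57 Å at the product end of the path. The saddle point in the calculation has C9-C3 measuring 2.28 Å at the transition state. The forecast of 2.25 Å for C9-C3 is 0.03 Å shorter than the calculated value and counts as a hit. Then comes O8-C1 measuring 1.42 Å at the reactant end of the path, and the optimised saddle point shows O8-C1 measuring 2.23 Å at the transition state. The forecast of 2.05 Å for O8-C1 is 0.18 Å shorter than the calculated value.

Lengths alone leave the look of the saddle point open, and two more measures are needed. Charges are IAO charges and bond orders are Wiberg bond orders in the IAO basis, at B3LYP-D3(BJ)/def2-SVP. What do the two main bonds carry at that point? The computed values are a C9-C3 bond order of 0.34 at the transition state and an O8-C1 bond order of 0.23. Around the ring of six stand a C11-O8 bond order of 1.49, a C1-C7 bond order of 1.54 and a C7-C3 bond order of 1.42. How far has each main bond come? C9-C3 has covered 36% of the way to its product bond order, and O8-C1 has covered 75% of the way to its product bond order. The two forming and breaking bonds have made 55% of their change in bond order on average, and the saddle point has a synchronicity of 0.64 at the transition state. Does the path pause anywhere on the way? The path runs in one stage, and along the path O8-C1 changes before C9-C3.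

What, then, is the look of the transition state? The blind forecast that the transition state would be central holds: this is a central transition state.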